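`CO[C:7]([O:6][CH2:9][C:2](c1ccccc1)=[CH2:3])=[S:4]>>CO[C:7](=[O:6])[S:4][CH2:3][C:2](c1ccccc1)=[CH2:9]`

`CCOC(=O)[C:2](=[CH2:3])[CH2:9][O:6][C:7](OC)=[S:4]>>CCOC(=O)[C:2]([CH2:3][S:4][C:7](OC)=[O:6])=[CH2:9]`

Each of the two reactions drawn here, read from left to right, is a [3,3] rearrangement of an O-allylic thiono compound to the S-allylic thiolo compound, drawn as one step.

One group separates the two structures: the phenyl member carries a phenyl ring on C2 where the ethoxycarbonyl member carries an ethoxycarbonyl group, and every other atom is common to both. In each reactant, C7 bears a methoxy group, a double bond to S4 and a single bond to O6. O6 is joined to the methylene carbon C9, C9 to C2, and C2 by a double bond to the terminal methylene carbon C3. These links make an open chain of six atoms, S4, C7, O6, C9, C2 and C3, with sulfur at one end and the terminal alkene carbon at the other. In both members the S4-C3 bond forms and the O6-C9 bond breaks. C7-O6 rises to a double bond and S4-C7 drops to a single bond; C9-C2 rises to a double bond and C2-C3 drops to a single bond. The changed group sits on C2, an atom where no bond forms or breaks, directly next to C3 and to C9. In each product S4 bridges C3 and C7, C7 still bears its methoxy group, and C9 is the terminal methylene carbon.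

Both kinds of energy rest on the geometries computed at B3LYP-D3(BJ)/def2-SVP, and the harmonic frequencies are computed there too; a barrier means, for both members, the height above the reactant at its lowest located minimum; no lower barrier is named where the two lie within 1.0 kcal/mol; the barriers are told at B3LYP-D3(BJ)/def2-SVP, in the gas phase, all of them; 298.15 K and 1 atm, ideal gas, are the conditions of the free energies.

In electronic energy one finds a barrier of 23.7 kcal/mol for the phenyl member and of 21.6 kcal/mol for the ethoxycarbonyl member: the two lie 2.1 kcal/mol apart, and the ethoxycarbonyl member has the lower barrier.

For the phenyl member the barrier in free energy is 23.4 kcal/mol, for the ethoxycarbonyl member it is 21.2 kcal/mol: the two lie 2.2 kcal/mol apart, and the ethoxycarbonyl member has the lower barrier.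

The barriers move by -0.3 kcal/mol for the phenyl member and by -0.4 kcal/mol for the ethoxycarbonyl member between electronic energy and free energy: the gap (the ethoxycarbonyl member's barrier less the phenyl member's) goes from -2.1 kcal/mol to -2.2 kcal/mol and so moves by 0.1 kcal/mol.

Taking the counted pairs of the class together, 143 pairs of 121 reactions, 0.8 kcal/mol is the median size of a barrier's move and 0.5 kcal/mol that of a gap's; eight of ten gaps move by 1.1 kcal/mol or less; counted over the 79 pairs whose gap is called in electronic energy: the same order in free energy in 61, the other order in none, too close to call in 18; this pair is among those counted.

If a further pair of this class is in question, the gap in electronic energy stands for the gap in free energy, give or take 1.1 kcal/mol in eight cases of ten; against a gap's 0.5 kcal/mol, a barrier's own median move is 0.8 kcal/mol: more, but not twice as much; none of these numbers says how accurate the harmonic treatment is.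

This pair's own move of the gap, 0.1 kcal/mol, lies within the 1.1 kcal/mol of eight in ten; the ethoxycarbonyl member has the lower barrier in electronic energy and in free energy alike: the order holds.

How often such an estimate holds was counted on some computed cases of the class; for further cases it may hold less often.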